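What happens in the step `C=[CH:7][C:2](N)=O.N[NH:9]N>>N[CH:2]=O.C=[CH:7][N:9](N)N`, and how far does its barrier depend on the kind of calculation used?

Start with the bonds to be made and broken: H9-C2 and N9-C7 form, while N9-H9 and C2-C7 break. Steps of two public data sets, computed anew, with the same pattern of forming, breaking and order-changing bonds between the same elements make up its class.

Now take the two molecules in turn. One of them, `C=[CH:7][C:2](N)=O`, is acrylamide, a primary amide with a vinyl group on its carbonyl carbon. C2 is that carbonyl carbon: it carries the oxygen, an amino group and the vinyl group. C7 is the inner carbon of the vinyl group, and it bears one hydrogen, a terminal methylene carbon joined to it by a double bond, and C2. The other molecule, `N[NH:9]N`, is triazane, an open chain of three nitrogens joined by single bonds. N9 is the middle nitrogen of that chain, and it bears H9 and an amino group on each side.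

The reacting atoms are therefore two from each molecule: C2 and C7 from the amide, N9 and H9 from the triazane. At the saddle point these atoms form a ring of four atoms, in the sequence H9, C2, C7, N9. The carbon-carbon double bond, the carbonyl group and all three amino groups appear on both sides of the reaction as drawn.

The products are two new molecules. In `N[CH:2]=O`, which is formamide, C2 now bears the former H9 in place of the vinyl group. In `C=[CH:7][N:9](N)N`, N9 now bears the vinyl group in place of H9, beside its two amino groups.

Electronic energies in the gas phase, barriers from the separated molecules; both levels on geometries from B3LYP-D3(BJ)/def2-SVP. This step's barrier is 64.9 kcal/mol at B3LYP-D3(BJ)/def2-SVP and 70.0 kcal/mol at ωB97M-V/def2-TZVP: it moves by +5.1 kcal/mol. For that change the class's median is +7.3 kcal/mol over 89 steps computed alike; eight of ten lie between +3.6 kcal/mol and +8.7 kcal/mol; this step lies inside that span. The barrier at B3LYP-D3(BJ)/def2-SVP with the class's median added came within 3.7 kcal/mol of the barrier at ωB97M-V/def2-TZVP in eight of ten or more of these steps: allow for as much on a next step of the class. This step's own sum, 72.2 kcal/mol, misses its barrier at ωB97M-V/def2-TZVP by 2.2 kcal/mol: within the allowance; with nothing added the two barriers lie 5.1 kcal/mol apart; this step is itself among the 89 steps counted.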